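Start with `CC(C)S(=O)(=O)[N:4]=[S@:6](C)[CH2:5][CH:3]=[CH2:8]>>CC(C)S(=O)(=O)[N:4]([CH2:8][CH:3]=[CH2:5])[S:6]C`: C8-N4 has to form and C5-S6 has to break. Reading the drawing, S6 carries a methyl group, N4 and the chain C5, C3, C8, and N4 carries the isopropylsulfonyl group. In the product N4 holds C8, S6 and that sulfonyl group, and S6 keeps its methyl group. Along the chain, C3-C5 rises to a double bond and C8-C3 drops to a single bond, so the terminal alkene carbon of the reactant becomes the carbon on nitrogen. The nitrogen-sulfur link, drawn double on the left, is drawn single on the right.

As drawn, from left to right, this step is a [2,3] rearrangement of an allyl sulfilimine to an N-allyl sulfenamide.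

For my later self: one saddle point, several correct numbers. How high does the saddle point stand above the reactant? Does that figure move when zero-point energy, enthalpy and free energy replace the bare electronic energy? Does the treatment of low modes or the standard state move it? And where do other functionals land on these very same geometries?

Convention for these notes: unless the sentence names something else, read every energy as electronic energy at ωB97M-V/def2-TZVP on geometries from B3LYP-D3(BJ)/def2-SVP in the gas phase and every barrier as measured from the reactant at its lowest located minimum. On that footing the saddle point stands at a 26.0 kcal/mol barrier at ωB97M-V/def2-TZVP//B3LYP-D3(BJ)/def2-SVP in the gas phase, in electronic energy, above the reactant at its lowest located minimum.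

Now the ladder of energy kinds. Next comes a 25.1 kcal/mol barrier at ωB97M-V/def2-TZVP//B3LYP-D3(BJ)/def2-SVP in the gas phase, in electronic energy with zero-point energy, above the reactant at its lowest located minimum. Then comes a 24.8 kcal/mol barrier at ωB97M-V/def2-TZVP//B3LYP-D3(BJ)/def2-SVP in the gas phase, in enthalpy, above the reactant at its lowest located minimum. How big are these two steps on the ladder at the geometry's own level? At B3LYP-D3(BJ)/def2-SVP in the gas phase, electronic energy with zero-point energy in place of electronic energy moves the barrier, counted from the reactant at its lowest located minimum, by 0.9 kcal/mol: the two values count as about the same. At B3LYP-D3(BJ)/def2-SVP in the gas phase, enthalpy in place of electronic energy lowers the barrier, counted from the reactant at its lowest located minimum, by 1.2 kcal/mol.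

The first free energy entry is a 26.1 kcal/mol barrier at ωB97M-V/def2-TZVP//B3LYP-D3(BJ)/def2-SVP in the gas phase, in free energy (harmonic, 1 atm), above the reactant at its lowest located minimum. The low-mode treatment gives a 25.8 kcal/mol barrier at ωB97M-V/def2-TZVP//B3LYP-D3(BJ)/def2-SVP in the gas phase, in free energy (low modes after Grimme, 1 atm), above the reactant at its lowest located minimum. The standard state is the reference to which a free energy is referred, the pressure of an ideal gas or the molar concentration of a dissolved species. The same pair on the other standard state comes to a 26.1 kcal/mol barrier at ωB97M-V/def2-TZVP//B3LYP-D3(BJ)/def2-SVP in the gas phase, in free energy (harmonic, 1 M), above the reactant at its lowest located minimum and a 25.8 kcal/mol barrier at ωB97M-V/def2-TZVP//B3LYP-D3(BJ)/def2-SVP in the gas phase, in free energy (low modes after Grimme, 1 M), above the reactant at its lowest located minimum.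

Now the same geometries under other levels. Side by side, the barrier in electronic energy above the reactant at its lowest located minimum in the gas phase, always with the saddle point and the minima on both sides as optimised at B3LYP-D3(BJ)/def2-SVP, comes to 15.6 kcal/mol at B3LYP-D3(BJ)/def2-SVP, 25.0 kcal/mol at M06-2X/def2-TZVP, 22.7 kcal/mol at ωB97X-D/6-311+G(d,p), 22.1 kcal/mol at ωB97X-D/def2-SVP and 26.0 kcal/mol at ωB97M-V/def2-TZVP. Each shift against the geometry's own level goes in its own line. With B3LYP-D3(BJ)/def2-SVP as the reference, M06-2X/def2-TZVP//B3LYP-D3(BJ)/def2-SVP gives a barrier, counted from the reactant at its lowest located minimum, that is 9.4 kcal/mol higher, in electronic energy in the gas phase. With B3LYP-D3(BJ)/def2-SVP as the reference, ωB97X-D/6-311+G(d,p)//B3LYP-D3(BJ)/def2-SVP gives a barrier, counted from the reactant at its lowest located minimum, that is 7.1 kcal/mol higher, in electronic energy in the gas phase. With B3LYP-D3(BJ)/def2-SVP as the reference, ωB97X-D/def2-SVP//B3LYP-D3(BJ)/def2-SVP gives a barrier, counted from the reactant at its lowest located minimum, that is 6.5 kcal/mol higher, in electronic energy in the gas phase.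

Last, where does the step lead? The step has a reaction energy of -14.9 kcal/mol at ωB97M-V/def2-TZVP//B3LYP-D3(BJ)/def2-SVP in the gas phase, in electronic energy, between the minima at the two ends of the path. It also has a reaction energy of -21.6 kcal/mol at B3LYP-D3(BJ)/def2-SVP in the gas phase, in electronic energy, between the minima at the two ends of the path.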